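Here is the step as drawn: `CNC(=O)[c:3]1[c:10]([O:5][CH2:11][CH:9]=[CH2:8])cc[cH:7][cH:2]1>>CNC(=O)[C@:3]1([CH2:8][CH:9]=[CH2:11])[C:10](=[O:5])C=C[CH:7]=[CH:2]1`. Start with the left side. C3 is a ring carbon that carries the amide group. Its neighbour C10 carries the ether oxygen O5, and O5 holds the allyl chain through C11. The far end of that chain, C8, is a plain methylene end.

The step drawn here, read from left to right, is a Claisen-type [3,3]-sigmatropic rearrangement of an allyl vinyl or allyl aryl ether, sulfide or amine.

On the right side, C3-C8 forms and O5-C11 breaks in the same step. C10-O5 rises to a double bond, C11-C9 rises to a double bond, and C9-C8 drops to a single bond. C3 now bears both the amide group and the allyl chain, so no hydrogen sits on it. The six-membered ring stays, but it is now a ring ketone. The path in the calculation runs through a boat-shaped saddle point.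

The forecaster reasoned that the ring would give up its benzene character on the way to the saddle point. It thought the amide on C3 and the new fully substituted carbon would add to the cost. It assumed that a boat would cost extra on top of a chair. The forecaster judged that the new carbonyl would nearly pay for the lost benzene ring. It expected a step close to even, ending slightly uphill.

Now for real numbers: unless something else is named, barriers are counted from the reactant at its lowest located minimum and given in electronic energy, in the gas phase, at ωB97M-V/def2-TZVP//B3LYP-D3(BJ)/def2-SVP. Counted this way, the calculation gives a 39.5 kcal/mol barrier in electronic energy above the reactant at its lowest located minimum at ωB97M-V/def2-TZVP//B3LYP-D3(BJ)/def2-SVP in the gas phase. The blind forecast of 36.0 kcal/mol for the barrier in electronic energy above the reactant at its lowest located minimum at ωB97M-V/def2-TZVP//B3LYP-D3(BJ)/def2-SVP in the gas phase lies 3.5 kcal/mol under the calculated value.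

That count has a second possible starting point, which lies on the path itself. Measured from there, the same saddle point carries a 38.3 kcal/mol barrier in electronic energy above the minimum at the reactant end of the path at ωB97M-V/def2-TZVP//B3LYP-D3(BJ)/def2-SVP in the gas phase.

Next, keep the geometries and change the method. The barrier in electronic energy above the reactant at its lowest located minimum in the gas phase, always with the saddle point and the minima on both sides as optimised at B3LYP-D3(BJ)/def2-SVP, comes to 32.1 kcal/mol at B3LYP-D3(BJ)/def2-SVP, 41.6 kcal/mol at M06-2X/6-31G(d), 37.7 kcal/mol at ωB97X-D/6-311+G(d,p), 39.3 kcal/mol at ωB97X-D/def2-TZVP and 39.5 kcal/mol at ωB97M-V/def2-TZVP. The shifts from the geometry's own level come next, one method at a time. Set against B3LYP-D3(BJ)/def2-SVP, M06-2X/6-31G(d)//B3LYP-D3(BJ)/def2-SVP raises the barrier, counted from the reactant at its lowest located minimum, by 9.5 kcal/mol; both barriers are in electronic energy in the gas phase. Second in the series, set against B3LYP-D3(BJ)/def2-SVP, ωB97X-D/6-311+G(d,p)//B3LYP-D3(BJ)/def2-SVP raises the barrier, counted from the reactant at its lowest located minimum, by 5.6 kcal/mol; both barriers are in electronic energy in the gas phase. For the third, set against B3LYP-D3(BJ)/def2-SVP, ωB97X-D/def2-TZVP//B3LYP-D3(BJ)/def2-SVP raises the barrier, counted from the reactant at its lowest located minimum, by 7.2 kcal/mol; both barriers are in electronic energy in the gas phase.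

What remains is where the step leads. The path closes on a reaction energy of 7.7 kcal/mol in electronic energy between the minima at the two ends of the path at ωB97M-V/def2-TZVP//B3LYP-D3(BJ)/def2-SVP in the gas phase. The geometry's own level returns a reaction energy of 9.0 kcal/mol in electronic energy between the minima at the two ends of the path at B3LYP-D3(BJ)/def2-SVP in the gas phase. The count from the reactant comes to a reaction energy of 8.9 kcal/mol in electronic energy between the reactant and the product, each at its lowest located minimum at ωB97M-V/def2-TZVP//B3LYP-D3(BJ)/def2-SVP in the gas phase. The blind forecast of 4.0 kcal/mol for the reaction energy in electronic energy between the reactant and the product, each at its lowest located minimum at ωB97M-V/def2-TZVP//B3LYP-D3(BJ)/def2-SVP in the gas phase lies 4.9 kcal/mol under the calculated value.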